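Start with what sits where in `[CH:8]#[N+:4][CH2-:2].CCOC(=O)[CH:7]=[C:5](C)C>>CCOC(=O)[C@H:7]1[CH2:2][N:4]=[CH:8][C:5]1(C)C`. C7 carries the ester group and one hydrogen, and C5 carries two methyl groups. In `[CH:8]#[N+:4][CH2-:2]` N4 has the formal plus charge, C2 is a methylene end with the formal minus charge, and C8 carries a hydrogen. Two bonds form, C8-C5 and C2-C7, the C5-C7 double bond drops to a single bond, and the N4-C8 triple bond drops to a double bond. The product `CCOC(=O)[C@H:7]1[CH2:2][N:4]=[CH:8][C:5]1(C)C` has a five-membered ring with one nitrogen in it. The ester group stays on the ring as a side group. C5 ends up with four carbon neighbours: its two methyl groups, C7 and C8.

The one change is on C8 itself: `C[C:8]#[N+:4][CH2-:2]` has a methyl group there in place of the hydrogen. Everything else in the pair is identical, the ester partner included. C8 is a reacting atom, one end of the new C8-C5 bond, and the varied group is attached directly to it.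

The forecaster reasoned that a methyl group on C8 would come up directly against the two methyl groups on C5 as C8-C5 forms. The forecaster assumed that this contact would carry an energy penalty. The forecaster thought that weak donation from the methyl group would recover part of that penalty and leave the rest. The forecaster expected the hydrogen member to have the lower barrier, with a gap set by that penalty.

Unless the sentence names something else, read every energy as electronic energy at ωB97M-V/def2-TZVP on geometries from B3LYP-D3(BJ)/def2-SVP in the gas phase and every barrier as measured from the separated molecules. As for the order of the two barriers, the blind forecast that the hydrogen member would have the lower barrier does not hold: the barrier in electronic energy above the separated molecules at ωB97M-V/def2-TZVP//B3LYP-D3(BJ)/def2-SVP in the gas phase for the hydrogen member, 4.9 kcal/mol, is higher than that for the methyl member, 3.0 kcal/mol. Set side by side, the barrier in electronic energy above the separated molecules at ωB97M-V/def2-TZVP//B3LYP-D3(BJ)/def2-SVP in the gas phase of the methyl member lies 1.9 kcal/mol below that of the hydrogen member. The blind forecast of 1.5 kcal/mol for the gap by which the hydrogen member would lie below the other, both barriers taken in electronic energy above the separated molecules at ωB97M-V/def2-TZVP//B3LYP-D3(BJ)/def2-SVP in the gas phase, came out 3.4 kcal/mol too large.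

Now the transition states. The bond orders are of Wiberg's kind, in the IAO basis and the charges are IAO charges, at B3LYP-D3(BJ)/def2-SVP. The varied group stands on C8. C8 is the atom to look at next. The charge on C8 at the transition state of the methyl member, 0.07 e, is more positive than that at the transition state of the hydrogen member, -0.09 e. Across N4 from C8 sits the methylene end, C2, the carbon that bonds to C7. C2 comes to a charge of -0.21 e on C2 at the transition state of the hydrogen member, beside a charge of -0.23 e on C2 at the transition state of the methyl member.

Then the overall position on the path. The transition state is early in both members. For the remaining quantities at that point, the two members are about the same in the mean share of their change in bond order that the two forming bonds have made, the charge on C5, the charge on C7 and the synchronicity, all at the transition state.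

Where the step ends, the reaction energy in electronic energy between the separate, relaxed molecules of the two sides at ωB97M-V/def2-TZVP//B3LYP-D3(BJ)/def2-SVP in the gas phase for the methyl member, -75.8 kcal/mol, is lower than that for the hydrogen member, -73.7 kcal/mol. One note for later: the barrier in electronic energy above the separated molecules at B3LYP-D3(BJ)/def2-SVP in the gas phase for the hydrogen member, 2.3 kcal/mol, is higher than that for the methyl member, 0.1 kcal/mol.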